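Two bonds have to be made in `Clc1cccc([N:6]=[N+:2]=[N-:9])c1.FC(F)(F)OC[C:5]#[CH:8]>>FC(F)(F)OC[c:5]1[n:6](-c2cccc(Cl)c2)[n:2][n:9][cH:8]1`: N6-C5 forms and N9-C8 forms, and no bond is drawn as breaking. N6 carries the chlorophenyl ring, C5 carries the methylene group, and C8 carries a hydrogen atom. The product holds a five-membered ring of three nitrogen atoms and two carbon atoms. As drawn, from left to right, this step is a 1,3-dipolar cycloaddition of an azide to an alkyne. How high is the barrier on the way to this ring? In which kind of energy is it quoted, and from which starting point is it counted?

Throughout, the level is ωB97M-V/def2-TZVP//B3LYP-D3(BJ)/def2-SVP in the gas phase, the energies are given in electronic energy and a barrier is counted from the separated molecules, unless something else is named. The calculation finds a barrier that comes to 18.1 kcal/mol in electronic energy above the separated molecules at ωB97M-V/def2-TZVP//B3LYP-D3(BJ)/def2-SVP in the gas phase. This bare value opens a sequence of energies for one and the same saddle point. Zero-point energy enters next, with a barrier that comes to 18.6 kcal/mol in electronic energy with zero-point energy above the separated molecules at ωB97M-V/def2-TZVP//B3LYP-D3(BJ)/def2-SVP in the gas phase. Enthalpy is the following entry, with a barrier that comes to 18.3 kcal/mol in enthalpy above the separated molecules at ωB97M-V/def2-TZVP//B3LYP-D3(BJ)/def2-SVP in the gas phase. The quantity that enters the rate of a step is the difference between the saddle point and the chosen starting point with all thermal terms at a given temperature counted in. The harmonic treatment yields a barrier that comes to 31.4 kcal/mol in free energy (harmonic, 1 atm) above the separated molecules at ωB97M-V/def2-TZVP//B3LYP-D3(BJ)/def2-SVP in the gas phase. At the level of the geometries, going from electronic energy to free energy (harmonic, 1 atm) at B3LYP-D3(BJ)/def2-SVP in the gas phase raises the barrier, counted from the separated molecules, by 13.3 kcal/mol. The treatment of the low modes comes next, with a barrier that comes to 32.9 kcal/mol in free energy (low modes after Grimme, 1 atm) above the separated molecules at ωB97M-V/def2-TZVP//B3LYP-D3(BJ)/def2-SVP in the gas phase. The standard state is the remaining setting, with a barrier that comes to 29.5 kcal/mol in free energy (harmonic, 1 M) above the separated molecules at ωB97M-V/def2-TZVP//B3LYP-D3(BJ)/def2-SVP in the gas phase and a barrier that comes to 31.1 kcal/mol in free energy (low modes after Grimme, 1 M) above the separated molecules at ωB97M-V/def2-TZVP//B3LYP-D3(BJ)/def2-SVP in the gas phase.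

All of these values count from the separated molecules. The two partners also form a complex, and this minimum at the reactant end of the path is a starting point of its own. Counted from there, the calculation gives a barrier that comes to 24.0 kcal/mol in electronic energy above the complex of the two partners at ωB97M-V/def2-TZVP//B3LYP-D3(BJ)/def2-SVP in the gas phase. The same minimum gives a barrier that comes to 25.2 kcal/mol in free energy (low modes after Grimme, 1 M) above the complex of the two partners at ωB97M-V/def2-TZVP//B3LYP-D3(BJ)/def2-SVP in the gas phase. How far apart do the two zeros lie? Counted from the complex of the two partners the barrier in electronic energy at B3LYP-D3(BJ)/def2-SVP in the gas phase is 8.2 kcal/mol higher than counted from the separated molecules. One caution: in a basis of this size each partner borrows the other's basis functions once the two are close, which lowers the complex and the transition state by a few kcal/mol against the separated molecules (basis-set superposition).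

The step has a -66.0 kcal/mol reaction energy in electronic energy between the minima at the two ends of the path at ωB97M-V/def2-TZVP//B3LYP-D3(BJ)/def2-SVP in the gas phase. The same step has a -63.4 kcal/mol reaction energy in electronic energy between the minima at the two ends of the path at B3LYP-D3(BJ)/def2-SVP in the gas phase.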